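Notes to self, reading the groups off the drawing: `O=[N+]([O-])c1ccc([C@@:2]2(C(F)(F)F)[CH2:8][C:9](=O)[O:1]2)cc1>>O=[C:9]=[O:1].O=[N+]([O-])c1ccc([C:2](C(F)(F)F)=[CH2:8])cc1`. C2 carries a trifluoromethyl group and a para-nitrophenyl group, C8 next to it is a methylene carbon with two hydrogens, and C9 is a carbonyl carbon.

The step drawn here, read from left to right, is a loss of carbon dioxide from a beta-lactone ([2+2] cycloreversion to an alkene).

The left side is one molecule, `O=C1C[C@@](c2ccc([N+](=O)[O-])cc2)(C(F)(F)F)O1`, built on a four-membered ring of three carbons and one oxygen. The right side is two molecules: carbon dioxide, `O=C=O`, and the alkene `C=C(c1ccc([N+](=O)[O-])cc1)C(F)(F)F`.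

Inside the ring, O1 is the oxygen of the ester link to C9. C2 is drawn as a stereocentre with one definite configuration, and the right side has no stereocentre at that carbon.

Two bonds break: C8-C9, which is carbon to carbon, and C2-O1, which is carbon to oxygen. No pair of atoms that is unbonded on the left is bonded on the right. The new features of the product side are two double bonds. C8-C2 rises to a double bond, and this is the alkene. O1-C9 rises to a double bond, and C9 then stands between O1 and the carbonyl oxygen in carbon dioxide.

In the alkene, the trifluoromethyl and para-nitrophenyl groups share C2, and C8 is a methylene end. With two like hydrogens on C8, the double bond has no cis or trans form.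

Geometries, harmonic frequencies and energies are all computed at B3LYP-D3(BJ)/def2-SVP in the gas phase; the class is one in which one molecule becomes two; each reaction energy is the difference between the separate, relaxed molecules of the two sides: what the product side has, less what the reactant side has.

This step has an electronic reaction energy of -11.0 kcal/mol; with zero-point energy it stands at -13.2 kcal/mol: a correction of -2.2 kcal/mol.

Zero-point energy is what vibrations hold even at absolute zero; one molecule ends as two, so some vibrations have turned into free motion, and the product side holds less zero-point energy.

Over 8,144 computed steps of every class in which one molecule becomes two (up to 24 non-hydrogen atoms), around a median of -3.8 kcal/mol, four in five of the corrections lie from -5.0 kcal/mol to -2.4 kcal/mol; where no class is known, take 3.8 kcal/mol off the electronic reaction energy and keep a margin of 1.4 kcal/mol.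

In this class by itself 172 steps are counted: a median correction of -2.6 kcal/mol, with four in five from -3.2 kcal/mol to -2.3 kcal/mol; the step told here stands over that range.

The reaction energy with zero-point energy of a further step of this class is estimated by its electronic reaction energy less 2.6 kcal/mol, the margin being 0.6 kcal/mol (how far that range reaches from its median); the margins told here describe the correction's spread, not the reaction energy's accuracy.

On this step, by the count of molecules alone, -11.0 kcal/mol less 3.8 kcal/mol gives -14.8 kcal/mol, 1.6 kcal/mol from the computed -13.2 kcal/mol: outside the count's margin of 1.4 kcal/mol.

The class's rule yields -11.0 kcal/mol less 2.6 kcal/mol, that is -13.6 kcal/mol, and leaves 0.4 kcal/mol to the computed -13.2 kcal/mol: inside the class's margin of 0.6 kcal/mol; of the two the class's rule lands nearer; since the class's margin is the longer side of the class's range, a step beyond the end nearer the median can still lie inside that margin.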